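The forecaster could see the structures, the two ring bonds that break, the level, the medium and the question put to it. It could see no number of the calculation. The reaction as drawn runs `O=[c:3]1[o:4][c:6](-c2ccc(-c3cccc(Cl)c3)s2)[n:8][s:1]1>>O=[C:3]=[O:4].Clc1cccc(-c2ccc([C:6]#[N+:8][S-:1])s2)c1`.

The step drawn here, read from left to right, is a loss of carbon dioxide from a 1,3,4-oxathiazol-2-one to a nitrile sulfide.

What do the structures show? The reactant holds a five-membered ring of one sulfur, one nitrogen, one oxygen and two carbons. C3 carries the carbonyl oxygen and is bonded to S1 and O4. C6 is bonded to O4 and N8 and carries a thiophene ring, which in turn bears a chlorophenyl group. N8 is bonded to S1. Two bonds break, C6-O4 and S1-C3, and no new bond between separate atoms is drawn. Once both are gone, the two fragments share no bond. C3 and O4 leave with the carbonyl oxygen as carbon dioxide, in which C3-O4 is drawn as a double bond. C6, N8 and S1 stay on the thiophene as a chain, in which C6-N8 is drawn as a triple bond.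

What would the forecaster make of this? It reasoned that breaking C6-O4 would let C6 and N8 move toward the nitrile sulfide arrangement. The forecaster reasoned that C3 could meanwhile lean toward linearity. It expected C6-O4 to be strongly stretched at the saddle point. The forecaster thought S1-C3 softer from the start, and mistook that for a reason why the bond should stay comparatively intact and stretch less, though a softer bond stretches more easily.

The forecaster argued that the step would trade two sigma bonds for a dipole. It thought the thienyl group on C6 would ease the climb slightly by stabilizing the partial positive character expected on C6 and N8. The forecaster concluded that the transition state would be central, roughly midway between the closed ring and the separated fragments.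

That leaves these things for the calculation to settle: the height of the barrier, the length of each breaking bond at the saddle point, and the look of the transition state.

How high is the climb? Unless something else is named, an energy here is a free energy (low modes after Grimme, 1 M) at ωB97M-V/def2-TZVP on geometries from B3LYP-D3(BJ)/def2-SVP in the gas phase, and a barrier is counted from the minimum at the reactant end of the path. For this ring the calculation gives a 39.2 kcal/mol barrier in free energy (low modes after Grimme, 1 M) above the minimum at the reactant end of the path at ωB97M-V/def2-TZVP//B3LYP-D3(BJ)/def2-SVP in the gas phase. The blind forecast of 31.0 kcal/mol for the barrier in free energy (low modes after Grimme, 1 M) above the minimum at the reactant end of the path at ωB97M-V/def2-TZVP//B3LYP-D3(BJ)/def2-SVP in the gas phase was 8.2 kcal/mol too low. The step as a whole comes with a reaction energy in free energy (low modes after Grimme, 1 M) between the minima at the two ends of the path at ωB97M-V/def2-TZVP//B3LYP-D3(BJ)/def2-SVP in the gas phase that comes to 13.7 kcal/mol.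

What kind of path leads over that saddle point? The optimised structure there has a single imaginary frequency of 425i cm-1, and the path has a single stage.

How far has the ring opened at C6-O4? The optimised structures have C6-O4 at 1.37 Å at the reactant end of the path and C6-O4 at 2.04 Å at the transition state. The forecast of 1.98 Å for C6-O4 was 0.06 Å too short, which counts as a hit.

The other ring bond is S1-C3. The calculation puts S1-C3 at 1.79 Å at the reactant end of the path beside S1-C3 at 2.20 Å at the transition state. The forecast of 2.35 Å for S1-C3 was 0.15 Å too long, which counts as a hit.

What happens meanwhile in the bonds that stay? By bond order is meant the Wiberg bond order in the IAO basis, by charge the IAO charge, at B3LYP-D3(BJ)/def2-SVP. The saddle point carries a bond order of 2.18 for C6-N8 at the transition state and a bond order of 1.54 for C3-O4.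

And the charges on the atoms of the two fragments? The computed charges set C3 with a charge of 0.37 e at the reactant end of the path beside C3 with a charge of 0.52 e at the transition state. On the neighbouring oxygen they set O4 with a charge of -0.30 e at the reactant end of the path beside O4 with a charge of -0.43 e at the transition state. For the sulfur that stays on the chain, the pair is S1 with a charge of 0.35 e at the reactant end of the path and S1 with a charge of 0.11 e at the transition state.

Last comes the look of the transition state: how far have the two breaking bonds come? The bond order of S1-C3 at the transition state, 0.52, is larger than that of C6-O4, 0.27. C6-O4 has covered 74% of the way to its product bond order at the transition state, and S1-C3 has covered 50% of the way to its product bond order. On average the two breaking bonds stand at 62% of their change in bond order, with a synchronicity of 0.81 at the transition state. Of the stretching of the two breaking bonds in the imaginary mode, C6-O4 makes up 59%, and of the stretching of the two breaking bonds in the imaginary mode, S1-C3 makes up 41%. C6-O4 is further along than S1-C3 at the transition state. The blind forecast that the transition state would be central does not hold: this is a late transition state.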